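`C[C:4]#[N+:5][C-:3](c1ccco1)[CH:9]=[CH2:7]`

Which bonds between C3, N5, C4, C7 and C9 have to be made and broken in `C[C:4]#[N+:5][C-:3](c1ccco1)[CH:9]=[CH2:7]>>C[C:4]1=[N:5][C:3](c2ccco2)=[CH:9][CH2:7]1`?

The step drawn here, read from left to right, is a 1,5-electrocyclisation of a C-vinyl nitrile ylide.

What is the starting molecule? Its reacting atoms form an open chain of five, in the sequence C4, N5, C3, C9, C7. C4 carries a methyl group and is triple-bonded to N5, which bears the formal positive charge. N5 is singly bonded to C3, which bears the formal negative charge. C3 also carries a furan ring, joined through the ring carbon next to the ring oxygen. The vinyl group on C3 is made up of C9 and C7, joined by a double bond. C9 carries one hydrogen and the terminal carbon C7 carries two. C4 and C7 are the two ends of the chain.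

Which bonds change? C4-C7 is the one new bond, and it joins those two ends. C4-N5 goes from a triple to a double bond. C9-C7 drops to a single bond. C3-C9 rises to a double bond. No bond is broken outright, and every hydrogen stays on its carbon.

What is new in the product? It has a five-membered ring, closed by C4-C7, and it is neutral as drawn. C4 now bears the methyl group, a double bond to N5 and a single bond to C7, which has become a ring methylene. C3 bears the furan ring and a double bond to C9.

Electronic energies in the gas phase, barriers from the reactant at its lowest located minimum; both levels on geometries from B3LYP-D3(BJ)/def2-SVP.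

At M06-2X/def2-TZVP this step's barrier is 11.6 kcal/mol, at ωB97M-V/def2-TZVP 9.0 kcal/mol: a move by -2.6 kcal/mol.

Eight of ten of the 66 steps of its class computed alike show a move between -3.2 kcal/mol and -2.6 kcal/mol, with a median of -2.8 kcal/mol: this step lies at the upper edge of that span.

Add the class's median to a barrier at M06-2X/def2-TZVP: in eight of ten or more of these steps the sum lay within 0.4 kcal/mol of the barrier at ωB97M-V/def2-TZVP; on a next step of the class allow for as much.

For this step the sum is 8.8 kcal/mol and the barrier at ωB97M-V/def2-TZVP 9.0 kcal/mol: 0.2 kcal/mol apart, within the allowance; taken as it is, the barrier at M06-2X/def2-TZVP misses that at ωB97M-V/def2-TZVP by 2.6 kcal/mol; this step is one of the 66 steps counted.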